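The exam question: follow the step `C[CH:8]([NH:4][NH:9]C=O)[CH3:7]>>C/[CH:8]=[NH+:4]\[N:9]=C/[O-].[CH4:7]` from the reactant end of its path to the product end, and say where the transition state lies and how high it stands.

At the reactant end every bond is as drawn in `C[CH:8]([NH:4][NH:9]C=O)[CH3:7]`. C8 carries N4, one hydrogen and two methyl groups, and one of these methyl groups is C7. N4 carries one hydrogen and is bonded to N9. N9 carries H9 and the formyl group.

On the other side of the arrow stand two species. The species `[CH4:7]` is methane, made of C7 and its three hydrogens together with H9. The species `C/[CH:8]=[NH+:4]\[N:9]=C/[O-]` holds C8, N4, N9 and the formyl carbon and oxygen, with a positive formal charge on N4 and a negative one on the oxygen. The unlabelled methyl group stays on C8, N4 keeps its hydrogen and stays bonded to N9.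

Reading the two sides against each other gives the list of changes. C8-C7 breaks, N9-H9 breaks and C7-H9 forms, so two bonds break and one forms in the same step. C8-N4 rises to a double bond, as does the bond from N9 to the formyl carbon, and the formyl C=O drops to a single bond.

Energies are given in electronic energy at B3LYP-D3(BJ)/def2-SVP in the gas phase, unless something else is named, and a barrier is counted from the minimum at the reactant end of the path, and bond orders are Wiberg bond orders in the IAO basis.

The atoms to watch along the path are C7, C8, N9 and H9. In the calculation, at 23% of the stretch of the path in which the bonds change the electronic energy at B3LYP-D3(BJ)/def2-SVP in the gas phase is 48.5 kcal/mol above the minimum at the reactant end of the path, with C7-H9 at 1.91 Å (bond order 0.05), C8-C7 at 2.08 Å (0.79), N9-H9 at 1.03 Å (0.83).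

Where along this stretch does the transition state lie? The transition state comes at 52% of the stretch of the path in which the bonds change.

And what kind of transition state is it? Judged by how far the bond changes have come, the transition state is central.

How high does it stand? The computed climb comes out as a 68.9 kcal/mol barrier in electronic energy above the minimum at the reactant end of the path at B3LYP-D3(BJ)/def2-SVP in the gas phase, beside a 74.0 kcal/mol barrier in electronic energy above the minimum at the reactant end of the path at ωB97M-V/def2-TZVP//B3LYP-D3(BJ)/def2-SVP in the gas phase.

What do C7, C8 and N9 show at that point? At 52% of the stretch of the path in which the bonds change the electronic energy at B3LYP-D3(BJ)/def2-SVP in the gas phase is 68.9 kcal/mol above the minimum at the reactant end of the path, with C7-H9 at 1.45 Å (bond order 0.41), C8-C7 at 2.28 Å (0.38), N9-H9 at 1.28 Å (0.49). For the two bonds to H9, at the transition state, N9-H9 and C7-H9 are about equally far along. Along the path the bonds change in one stage.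

Turning again to C7, C8 and N9, at 75% of the stretch of the path in which the bonds change the electronic energy at B3LYP-D3(BJ)/def2-SVP in the gas phase is 50.9 kcal/mol above the minimum at the reactant end of the path, with C7-H9 at 1.11 Å (bond order 0.83), C8-C7 at 2.44 Å (0.08), N9-H9 at 1.67 Å (0.12).

At 75% of that stretch the path is not yet at its end: the energy there lies 32.7 kcal/mol above the minimum at the product end of the path. The calculation assigns the step an 18.2 kcal/mol reaction energy in electronic energy between the minima at the two ends of the path at B3LYP-D3(BJ)/def2-SVP in the gas phase.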